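`COC(=O)[C:1](C#N)=[N+:6]=[N-:3].COC(=O)[CH:4]=[CH2:7]`

Look at the ring of five atoms in which everything happens: C1, N6 and N3 from `COC(=O)[C:1](C#N)=[N+:6]=[N-:3]`, C4 and C7 from `COC(=O)[CH:4]=[CH2:7]`. You can read the changes straight off the drawings. C1-C4 forms, and N3-C7 forms, and with these two new bonds the chain C1, N6, N3 is tied to both ends of the alkene. C4-C7 drops to a single bond, and so does C1-N6. C1 carries a cyano group and an ester group, C4 carries the other ester group, and C7 is a methylene end. The product is `COC(=O)[C@H]1CN=N[C@@]1(C#N)C(=O)OC`.

Now, how high is the barrier? That question hides two others. Which kind of energy do you mean? And from where do you count? Let us fix a convention to begin with: unless something else is named, an energy here is an electronic energy at ωB97M-V/def2-TZVP on geometries from B3LYP-D3(BJ)/def2-SVP in the gas phase, and a barrier is counted from the separated molecules. In that convention the saddle point stands behind an 18.8 kcal/mol barrier in electronic energy above the separated molecules at ωB97M-V/def2-TZVP//B3LYP-D3(BJ)/def2-SVP in the gas phase.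

Now go through the kinds of energy in turn. What does zero-point energy do? With it you get a 20.2 kcal/mol barrier in electronic energy with zero-point energy above the separated molecules at ωB97M-V/def2-TZVP//B3LYP-D3(BJ)/def2-SVP in the gas phase. Next in line is a 19.4 kcal/mol barrier in enthalpy above the separated molecules at ωB97M-V/def2-TZVP//B3LYP-D3(BJ)/def2-SVP in the gas phase. And the free energy? Here the computed value is a 34.2 kcal/mol barrier in free energy (harmonic, 1 atm) above the separated molecules at ωB97M-V/def2-TZVP//B3LYP-D3(BJ)/def2-SVP in the gas phase. Treat the low modes differently and you read a 34.7 kcal/mol barrier in free energy (low modes after Grimme, 1 atm) above the separated molecules at ωB97M-V/def2-TZVP//B3LYP-D3(BJ)/def2-SVP in the gas phase.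

One choice is left within the free energies, the standard state. For dissolved species the standard state is a fixed reference concentration of one mole per litre for every species, in place of the reference pressure used for a gas. With that reference the same saddle point carries a 32.8 kcal/mol barrier in free energy (low modes after Grimme, 1 M) above the separated molecules at ωB97M-V/def2-TZVP//B3LYP-D3(BJ)/def2-SVP in the gas phase.

That was the first of your two questions. From where else can you count? Back at the bare electronic energy, the other starting point yields a 25.7 kcal/mol barrier in electronic energy above the complex of the two partners at ωB97M-V/def2-TZVP//B3LYP-D3(BJ)/def2-SVP in the gas phase. In free energy the same starting point brings a 27.8 kcal/mol barrier in free energy (low modes after Grimme, 1 M) above the complex of the two partners at ωB97M-V/def2-TZVP//B3LYP-D3(BJ)/def2-SVP in the gas phase. How far apart do the two zeros lie on the geometry level itself? There, counted from the complex of the two partners the barrier in electronic energy at B3LYP-D3(BJ)/def2-SVP in the gas phase is 10.3 kcal/mol higher than counted from the separated molecules. One caution: in a basis of this size each partner borrows the other's basis functions once the two are close, which lowers the complex and the transition state by a few kcal/mol against the separated molecules (basis-set superposition).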